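`N#CC[N:4]=[N+:1]=[N-:5].Clc1cccc(C[C:2]#[CH:6])c1`

Study notes, azide plus alkyne. The thing to keep in view is a ring of five atoms: N4, N1 and N5 from the azide chain, C2 and C6 from the alkyne. The drawn reaction, labels included: `N#CC[N:4]=[N+:1]=[N-:5].Clc1cccc(C[C:2]#[CH:6])c1>>N#CC[n:4]1[n:1][n:5][cH:6][c:2]1Cc1cccc(Cl)c1`

The step drawn here, read from left to right, is a 1,3-dipolar cycloaddition of an azide to an alkyne.

Take the partners one at a time. In `N#CC[N:4]=[N+:1]=[N-:5]` the three nitrogens form a chain, with N4 bonded to N1 and N1 bonded to N5. N4 is the end that carries the methylene group, and that methylene carries the cyano group. N1 has the formal plus charge, N5 the formal minus charge. In `[CH:6]#[C:2]Cc1cccc(Cl)c1` C2 and C6 are joined by the triple bond. C6 is the terminal carbon and carries the hydrogen. C2 carries a methylene group linked to the benzene ring with the chlorine on it.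

Now the other side of the arrow. In `N#CC[n:4]1[n:1][n:5][cH:6][c:2]1Cc1cccc(Cl)c1` the five atoms are closed into a ring, and going round it the sequence is N4, N1, N5, C6, C2. Two bonds form: N4-C2 and N5-C6. The atoms of N4-N1, N1-N5 and C2-C6 stay bonded in the ring. N4 keeps its methylene and cyano group, C2 keeps its methylene and chlorine-bearing benzene ring, and C6 keeps its hydrogen. That puts the two substituents on neighbouring ring atoms.

Convention for these notes: the setting, unless another is named: electronic energy, B3LYP-D3(BJ)/def2-SVP, the gas phase, with a barrier measured from the complex of the two partners. Also, by bond order is meant the Wiberg bond order in the IAO basis, by charge the IAO charge.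

Now the path itself, watching N4 with C2 and N5 with C6: at 26% of the stretch of the path in which the bonds change, the electronic energy at B3LYP-D3(BJ)/def2-SVP in the gas phase is 18.9 kcal/mol above the complex of the two partners, with N4-C2 at 2.29 Å (bond order 0.20), N5-C6 at 2.16 Å (0.28).

Where does the transition state lie? The transition state comes at 29% of the stretch of the path in which the bonds change.

How high is the barrier at that saddle point? The climb comes out as a barrier that comes to 19.1 kcal/mol above the complex of the two partners, in electronic energy at B3LYP-D3(BJ)/def2-SVP in the gas phase. Alongside it stands a barrier that comes to 24.0 kcal/mol above the complex of the two partners, in electronic energy at ωB97M-V/def2-TZVP//B3LYP-D3(BJ)/def2-SVP in the gas phase.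

How far have the two forming bonds come at the transition state? At the transition state the two forming bonds stand, on average, at 22% of their change in bond order; under 40% counts as early and over 60% as late, so it is early; the per cent of the stretch measures something else, the place on the way.

For the record, the path has a single stage.

Then N4-C2 and N5-C6 once more, with the ring atoms in view: at 99% of the stretch of the path in which the bonds change, the electronic energy at B3LYP-D3(BJ)/def2-SVP in the gas phase is 55.8 kcal/mol below the complex of the two partners, with N4-C2 at 1.48 Å (bond order 1.15), N5-C6 at 1.38 Å (1.29).

At 99% of that stretch the path is not yet at its end: the energy there lies 12.5 kcal/mol above the minimum at the product end of the path. The calculation gives a -68.3 kcal/mol reaction energy between the minima at the two ends of the path, in electronic energy at B3LYP-D3(BJ)/def2-SVP in the gas phase.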